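`C[Si:7](C)(C)[C:3](c1cccc(C#N)c1)=[O:1]>>C[Si:7](C)(C)[O:1][C:3]c1cccc(C#N)c1`

`C[Si:7](C)(C)[C:3](c1ccc(F)cc1)=[O:1]>>C[Si:7](C)(C)[O:1][C:3]c1ccc(F)cc1`

As drawn, from left to right, either reaction is a 1,2-shift of silicon from carbon to oxygen in an acylsilane.

The single change between the two structures is the aryl group on C3: the 3-cyanophenyl member carries a cyano group meta to the ring carbon joined to C3, and the 4-fluorophenyl member carries a fluorine atom para to that ring carbon. Each reactant is an acylsilane in which C3 is a carbonyl carbon, double-bonded to O1 and singly bonded to the aryl ring and to Si7, and Si7 bears three methyl groups. The reacting atoms are C3, O1 and Si7 in both members, and the bond changes are identical. The Si7-O1 bond forms, the Si7-C3 bond breaks, and C3-O1 drops to a single bond. The aryl ring is attached directly to C3, an atom that loses a bond, whereas the cyano group and the fluorine atom stand further off, on ring carbons outside the drawn bond changes. Each product is a siloxycarbene: C3 is left with two bonds, one to O1 and one to the aryl ring, and O1 links C3 to the trimethylsilyl group.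

Which barrier is the lower is said only for gaps over 1.0 kcal/mol; either member's barrier starts from the reactant at its lowest located minimum; all barriers here come from one level, B3LYP-D3(BJ)/def2-SVP, in the gas phase; both kinds of energy rest on the geometries computed at B3LYP-D3(BJ)/def2-SVP, and the harmonic frequencies are computed there too; to get the zero-point-corrected energy, the harmonic vibrations' zero-point energy is added to the electronic energy. In electronic energy the calculation gives 36.2 kcal/mol for the 3-cyanophenyl member and 34.9 kcal/mol for the 4-fluorophenyl member, a gap of 1.3 kcal/mol with the 4-fluorophenyl member as the lower. In the zero-point-corrected energy one finds a barrier of 35.1 kcal/mol for the 3-cyanophenyl member and of 33.9 kcal/mol for the 4-fluorophenyl member; between the two lies a gap of 1.2 kcal/mol, the 4-fluorophenyl member being the lower. With the change of the kind of energy the 3-cyanophenyl member's barrier moves by -1.1 kcal/mol and the 4-fluorophenyl member's by -1.0 kcal/mol; the gap between the two, counted as the 4-fluorophenyl member's barrier less the 3-cyanophenyl member's, changes from -1.3 kcal/mol to -1.2 kcal/mol, by 0.1 kcal/mol. Taking the counted pairs of the class together, 98 pairs of 80 reactions, a single barrier moves by a median of 1.0 kcal/mol, the gap of a pair by a median of 0.1 kcal/mol, signs left aside; eight of ten gaps stay within 0.2 kcal/mol; the order that is called in electronic energy, in 60 pairs, stands in the zero-point-corrected energy in 59, is turned round in none and is too close to call in 1; the count takes in this pair too. Should a further pair of this class come up, the gap in the zero-point-corrected energy is estimated as the gap in electronic energy, plus or minus 0.2 kcal/mol in eight cases of ten; a single barrier is another matter: its median move, 1.0 kcal/mol, is at least twice the gap's, 0.1 kcal/mol; how true the harmonic treatment is lies outside these numbers. With 0.1 kcal/mol, the move of this pair's gap lies within the allowance of 0.2 kcal/mol; the pair's order holds: the 4-fluorophenyl member has the lower barrier in electronic energy and in the zero-point-corrected energy.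

How often such an estimate holds was counted on some computed cases of the class; for further cases it may hold less often.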